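In the step `CCO[C:7](=[O:1])[CH2:4]O>>CC[O+]=[C-:7][O:1][CH2:4]O`, a new bond O1-C4 forms and the bond C7-C4 breaks. C7-O1 drops to a single bond. The methylene carbon C4, which carries the hydroxyl group, leaves C7 and ends on O1. C7 keeps the ethoxy oxygen, and in the product as drawn these two atoms share a double bond, with a formal positive charge on the oxygen and a formal negative charge on C7. At the saddle point the reacting atoms C7, O1 and C4 form a ring of three atoms.

The saddle point and the minima on both sides were optimised at B3LYP-D3(BJ)/def2-SVP, and every other level enters as a single point on those structures. How high is the barrier of this migration at each level? How far do the numbers differ from one level to the next? What reaction energy belongs to each level?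

Energies are given in electronic energy at B3LYP-D3(BJ)/def2-SVP in the gas phase, unless something else is named, and a barrier is counted from the minimum at the reactant end of the path. For the migration of C4 from C7 to O1, the calculation finds a 99.4 kcal/mol barrier in electronic energy above the minimum at the reactant end of the path at B3LYP-D3(BJ)/def2-SVP in the gas phase. Omitting the dispersion term gives a 99.0 kcal/mol barrier in electronic energy above the minimum at the reactant end of the path at B3LYP/def2-SVP//B3LYP-D3(BJ)/def2-SVP in the gas phase. Changing both functional and basis set gives a 98.5 kcal/mol barrier in electronic energy above the minimum at the reactant end of the path at ωB97M-V/def2-TZVP//B3LYP-D3(BJ)/def2-SVP in the gas phase.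

Now the reaction energies, in the same order of levels. The step from the ester to the product with its pair of formal charges carries a reaction energy of 55.4 kcal/mol in electronic energy between the minima at the two ends of the path at B3LYP-D3(BJ)/def2-SVP in the gas phase. Omitting the dispersion term yields a reaction energy of 54.7 kcal/mol in electronic energy between the minima at the two ends of the path at B3LYP/def2-SVP//B3LYP-D3(BJ)/def2-SVP in the gas phase. Changing both functional and basis set yields a reaction energy of 53.0 kcal/mol in electronic energy between the minima at the two ends of the path at ωB97M-V/def2-TZVP//B3LYP-D3(BJ)/def2-SVP in the gas phase.

What remains is the size of each shift in the barrier, taken against the level of the optimisation. At B3LYP-D3(BJ)/def2-SVP, in electronic energy, the D3(BJ) dispersion term moves the barrier, counted from the minimum at the reactant end of the path, by 0.4 kcal/mol, which counts as about the same. Last comes the shift with both functional and basis set changed: in electronic energy in the gas phase, the change from B3LYP-D3(BJ)/def2-SVP to ωB97M-V/def2-TZVP//B3LYP-D3(BJ)/def2-SVP moves the barrier, counted from the minimum at the reactant end of the path, by 0.9 kcal/mol, which counts as about the same.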